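The drawing shows `O=CC[C:2](=[O:4])[CH2:7][SiH3:1]>>O=CC[C:2]([O:4][SiH3:1])=[CH2:7]`. On the left, C7 is a methylene carbon that joins the silyl group, with Si1 at its centre, to the carbonyl carbon C2. C2 carries the carbonyl oxygen O4 and, as its third neighbour, a methylene group that leads on to an aldehyde group. On the right, Si1 is bonded to O4, and C7 is a methylene end doubly bonded to C2. The aldehyde group is drawn alike on both sides.

Which bonds change? Si1-O4 forms and Si1-C7 breaks. C2-O4 drops to a single bond, and C7-C2 rises to a double bond. As drawn, from left to right, this step is a 1,3-shift of a silyl group from carbon to oxygen.

What would one expect from these structures? The forecaster reasoned that the silicon-oxygen bond gained would be much stronger than the silicon-carbon bond lost. It also reasoned that the new carbon-carbon pi bond would be somewhat weaker than the carbon-oxygen pi bond lost. The forecaster concluded that the gain in the sigma bond would outweigh the loss in pi bonding. The product was expected to gain further from the oxygen lone pair delocalising into the alkene. The forecaster argued that the barrier would depend on the cyclic transition state and on the orbital demands of a suprafacial migration. Silicon, with its long bonds and accessible expanded coordination, should ease the shift compared with a carbon migrating group. The aldehyde side chain on C2 was thought to be a spectator.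

How high is the climb? Energies are given in electronic energy at ωB97M-V/def2-TZVP//B3LYP-D3(BJ)/def2-SVP in the gas phase, unless something else is named, and a barrier is counted from the reactant at its lowest located minimum. The step faces a barrier in electronic energy above the reactant at its lowest located minimum at ωB97M-V/def2-TZVP//B3LYP-D3(BJ)/def2-SVP in the gas phase that comes to 28.5 kcal/mol. The blind forecast of 31.0 kcal/mol for the barrier in electronic energy above the reactant at its lowest located minimum at ωB97M-V/def2-TZVP//B3LYP-D3(BJ)/def2-SVP in the gas phase came out 2.5 kcal/mol too high.

What happens to that number when the kind of energy changes? Zero-point energy comes in with a barrier in electronic energy with zero-point energy above the reactant at its lowest located minimum at ωB97M-V/def2-TZVP//B3LYP-D3(BJ)/def2-SVP in the gas phase that comes to 27.7 kcal/mol. The enthalpy of activation is the heat content of the saddle point minus that of the reactant, with vibrational and thermal terms included. The calculation arrives at a barrier in enthalpy above the reactant at its lowest located minimum at ωB97M-V/def2-TZVP//B3LYP-D3(BJ)/def2-SVP in the gas phase that comes to 27.3 kcal/mol. On the geometry's own level, going from electronic energy to enthalpy at B3LYP-D3(BJ)/def2-SVP in the gas phase lowers the barrier, counted from the reactant at its lowest located minimum, by 1.2 kcal/mol. Free energy brings a barrier in free energy (harmonic, 1 atm) above the reactant at its lowest located minimum at ωB97M-V/def2-TZVP//B3LYP-D3(BJ)/def2-SVP in the gas phase that comes to 28.6 kcal/mol. Going from electronic energy to free energy (harmonic, 1 atm) at B3LYP-D3(BJ)/def2-SVP in the gas phase moves the barrier, counted from the reactant at its lowest located minimum, by 0.1 kcal/mol, which counts as about the same. The treatment of low modes enters with a barrier in free energy (low modes after Grimme, 1 atm) above the reactant at its lowest located minimum at ωB97M-V/def2-TZVP//B3LYP-D3(BJ)/def2-SVP in the gas phase that comes to 28.4 kcal/mol. The other standard state comes with a barrier in free energy (harmonic, 1 M) above the reactant at its lowest located minimum at ωB97M-V/def2-TZVP//B3LYP-D3(BJ)/def2-SVP in the gas phase that comes to 28.6 kcal/mol, and beside it stands a barrier in free energy (low modes after Grimme, 1 M) above the reactant at its lowest located minimum at ωB97M-V/def2-TZVP//B3LYP-D3(BJ)/def2-SVP in the gas phase that comes to 28.4 kcal/mol.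

What do other levels make of the same structures? On the geometries optimised at B3LYP-D3(BJ)/def2-SVP, the saddle point's and those of the minima on both sides, the barrier in electronic energy above the reactant at its lowest located minimum in the gas phase comes to 32.7 kcal/mol at B3LYP-D3(BJ)/def2-SVP, 31.7 kcal/mol at B3LYP/6-31G(d), 32.8 kcal/mol at M06-2X/6-311+G(d,p), 31.5 kcal/mol at ωB97X-D/def2-TZVP and 28.5 kcal/mol at ωB97M-V/def2-TZVP. Going from B3LYP-D3(BJ)/def2-SVP to M06-2X/6-311+G(d,p)//B3LYP-D3(BJ)/def2-SVP, in electronic energy in the gas phase, moves the barrier, counted from the reactant at its lowest located minimum, by 0.1 kcal/mol, which counts as about the same. Going from B3LYP-D3(BJ)/def2-SVP to ωB97X-D/def2-TZVP//B3LYP-D3(BJ)/def2-SVP, in electronic energy in the gas phase, lowers the barrier, counted from the reactant at its lowest located minimum, by 1.2 kcal/mol.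

Where does the step lead? The path has a -9.1 kcal/mol reaction energy in electronic energy between the minima at the two ends of the path at ωB97M-V/def2-TZVP//B3LYP-D3(BJ)/def2-SVP in the gas phase. The calculation also has a -6.2 kcal/mol reaction energy in electronic energy between the minima at the two ends of the path at B3LYP-D3(BJ)/def2-SVP in the gas phase. The step has a -8.0 kcal/mol reaction energy in electronic energy between the separate, relaxed molecules of the two sides at ωB97M-V/def2-TZVP//B3LYP-D3(BJ)/def2-SVP in the gas phase. The blind forecast of -15.0 kcal/mol for the reaction energy in electronic energy between the separate, relaxed molecules of the two sides at ωB97M-V/def2-TZVP//B3LYP-D3(BJ)/def2-SVP in the gas phase came out 7.0 kcal/mol too low.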